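How high is the barrier in each of these three molecules? That is a good question, and we will turn to the drawings before we touch any energy. The step, each time, is the passage of two linked aromatic rings through a common plane. One calculation stands behind every figure we are about to read. The geometries and energies rest on OrbMol v2 (a neural network potential). In each drawing, put a finger on the bond that turns, then read the atoms beside each of its ends; those are the atoms that travel past one another.

Begin with molecule A, `[n:1]1c(-c2oc(nn2)C)c(c2[c:5](cccn2)[c:4]1-[c:2]1[cH:6]ccc[c:7]1[O:3]C)O`. Its bond C2-C4 joins a benzene ring to a pair of fused pyridine rings. C4 and N1 sit in one pyridine ring, and that same ring also carries a hydroxy group and an oxadiazole with a methyl group on it. Around C2-C4 of molecule A, C6 bears a hydrogen, C7 bears a methoxy group, N1 is bare and C5 belongs to a fused ring. Going through the plane brings C7 of molecule A past N1 and C6 past C5.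

Now take molecule B, `[n:10]1nc2[n:12](nc(NC3CC3)cc2)[c:13]1-[c:11]1[c:8](ccc[cH:14]1)[O:9]C`. Here the bond C11-C13 joins a benzene ring to a triazole ring, which shares an edge with a pyridazine ring, and a cyclopropylamino group hangs from the pyridazine. Next to the axis of molecule B, C8 bears a methoxy group, C14 bears a hydrogen, N12 belongs to a fused ring and N10 is bare. In the flat form of molecule B C8 lines up with N10, and C14 with N12.

Finish the tour with molecule C, `CC(c1[nH]c2[c:17](c1)[c:16]([n:19]cc2)-[c:20]1[c:15]([O:21]C)ccc[cH:18]1)(C)O`. The bond C20-C16 joins a benzene ring to a pyridine ring fused with a pyrrole ring, and the pyrrole ring carries a carbon with a hydroxy group and two methyl groups. Around C20-C16 of molecule C, C18 bears a hydrogen, C15 bears a methoxy group, N19 is bare and C17 belongs to a fused ring. Going through the plane brings C15 of molecule C past N19 and C18 past C17.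

With all three drawings read, how do the barriers rank? Values are gas-phase electronic energy, counted from the starting minimum. The computation shows a barrier of 2.6 kcal/mol for molecule B. Each barrier comes from one starting conformer only. At the transition state the twist about C11-C13 of molecule B comes to 1°; it is about 50° at the start and about 50° at the end. Where C8 of molecule B passes N10, the nearest approach is O9···N10 at 2.64 Å. The end of molecule B lies at 0.2 kcal/mol against the start, which counts as level.

Turning to the drawing with the pyrrole ring, the calculation locates a saddle point 9.2 kcal/mol above the start for molecule C. The angle between the two ring planes of molecule C reads 0° at the transition state, against about 60° at the start and about 60° at the end. Where C15 of molecule C passes N19, O21···N19 closes to 2.58 Å at the transition state. The end of molecule C lies at 0.0 kcal/mol against the start, which counts as level. Behind that calculation stands one target. The potential was fitted to ωB97M-V in def2-TZVPD.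

Back at the fused pyridine rings, the calculation finds a saddle point 18.4 kcal/mol above the start for molecule A. The angle between the two ring planes of molecule A goes from about 60° at the start to 11° in the transition state and to about 60° at the end. Where C7 of molecule A passes N1, O3···N1 closes to 2.50 Å at the saddle point. End minus start of molecule A comes to 0.1 kcal/mol, and the two count as level.

Now set the three figures side by side. From the lowest barrier to the highest the order is molecule B, molecule C, molecule A. Look back at the oxadiazole, the cyclopropylamino group and the pyrrole ring in the drawings. These molecules differ in more than the groups beside the axis. One last line belongs in your notes. One transition state was computed in each molecule, and others may exist.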